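How high is the barrier of the step `CNC(=O)[C@H]1C[C@H:2]2[CH:9]=[C:1](C(=O)OC)[C@@H:7]1[O:3][C:8]2=O>>CNC(=O)[C@H]1C[CH:2]=[CH:9][C:1](C(=O)OC)=[CH:7]1.O=[C:8]=[O:3]`, and what does "the barrier" mean for it?

C1 carries the ester group and is double-bonded to C9. C7 stands next to C1, bears O3, and has the carbon with the methylamide group as its other ring neighbour. C2 stands next to C9 and to the ring methylene. C8 carries a carbonyl oxygen and is bonded to C2 and to O3. These two atoms, C8 and O3, form a two-atom bridge from C2 to C7 across a carbon ring of six members.

The step drawn here, read from left to right, is a retro-Diels-Alder loss of carbon dioxide from the bicyclic adduct of a 2-pyrone and an alkene.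

As drawn, C2-C8 and C7-O3 break and the bridge leaves as carbon dioxide, in which O3-C8 rises to a double bond. In the ring, C2-C9 and C1-C7 rise to double bonds, and C9-C1 drops to a single bond.

The forecaster pictured a single transition state in which both bonds lengthened together. It reasoned that carbon dioxide was a very stable departing fragment and that conjugation of the new diene with the ester group on C1 should pull the transition state down. The forecaster judged that the amide-bearing carbon and its methylene neighbour would be spectators. For the overall energy, the forecaster reasoned that two sigma bonds would be exchanged for a new pi bond in the diene and the very strong second carbon-oxygen pi bond of carbon dioxide. It expected that exchange to make the step downhill.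

Unless something else is named, an energy here is an electronic energy at ωB97M-V/def2-TZVP on geometries from B3LYP-D3(BJ)/def2-SVP in the gas phase, and a barrier is counted from the reactant at its lowest located minimum.

For the bare electronic energy, the calculation gives a barrier of 40.1 kcal/mol in electronic energy above the reactant at its lowest located minimum at ωB97M-V/def2-TZVP//B3LYP-D3(BJ)/def2-SVP in the gas phase.

The blind forecast of 28.0 kcal/mol for the barrier in electronic energy above the reactant at its lowest located minimum at ωB97M-V/def2-TZVP//B3LYP-D3(BJ)/def2-SVP in the gas phase came out 12.1 kcal/mol too low.

That number is one of several correct barriers for one saddle point. With zero-point energy included, the step has a barrier of 37.4 kcal/mol in electronic energy with zero-point energy above the reactant at its lowest located minimum at ωB97M-V/def2-TZVP//B3LYP-D3(BJ)/def2-SVP in the gas phase. In enthalpy it shows a barrier of 37.9 kcal/mol in enthalpy above the reactant at its lowest located minimum at ωB97M-V/def2-TZVP//B3LYP-D3(BJ)/def2-SVP in the gas phase. Harmonic free energy gives a barrier of 36.5 kcal/mol in free energy (harmonic, 1 atm) above the reactant at its lowest located minimum at ωB97M-V/def2-TZVP//B3LYP-D3(BJ)/def2-SVP in the gas phase. The other standard state gives a barrier of 36.5 kcal/mol in free energy (harmonic, 1 M) above the reactant at its lowest located minimum at ωB97M-V/def2-TZVP//B3LYP-D3(BJ)/def2-SVP in the gas phase.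

The treatment of low modes after Grimme places the entropy of each vibration between that of a harmonic oscillator and that of a free rotor, the closer to the rotor the softer the vibration, and it keeps zero-point energy and enthalpy harmonic. With that treatment the step has a barrier of 36.8 kcal/mol in free energy (low modes after Grimme, 1 atm) above the reactant at its lowest located minimum at ωB97M-V/def2-TZVP//B3LYP-D3(BJ)/def2-SVP in the gas phase. Its counterpart for the other standard state is a barrier of 36.8 kcal/mol in free energy (low modes after Grimme, 1 M) above the reactant at its lowest located minimum at ωB97M-V/def2-TZVP//B3LYP-D3(BJ)/def2-SVP in the gas phase.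

What remains is where the step leads.

The step ends with a reaction energy of -2.3 kcal/mol in electronic energy between the minima at the two ends of the path at ωB97M-V/def2-TZVP//B3LYP-D3(BJ)/def2-SVP in the gas phase.

The geometry level gives a reaction energy of -4.3 kcal/mol in electronic energy between the minima at the two ends of the path at B3LYP-D3(BJ)/def2-SVP in the gas phase.

The calculation also has a reaction energy of -0.6 kcal/mol in electronic energy between the separate, relaxed molecules of the two sides at ωB97M-V/def2-TZVP//B3LYP-D3(BJ)/def2-SVP in the gas phase.

The blind forecast of -15.0 kcal/mol for the reaction energy in electronic energy between the separate, relaxed molecules of the two sides at ωB97M-V/def2-TZVP//B3LYP-D3(BJ)/def2-SVP in the gas phase came out 14.4 kcal/mol too low.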